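`C[C:2](O)=[O:9].C/[CH:7]=[CH:4]\O`

Two bonds have to be made: C2-C7 forms between the carbonyl carbon of `C[C:2](=[O:9])O` and the methyl-bearing alkene carbon of `C/[CH:7]=[CH:4]\O`, and O9-C4 forms between the carbonyl oxygen and the hydroxyl-bearing alkene carbon. As drawn, C4-C7 drops to a single bond, and C2-O9 drops to a single bond as well. No bond is marked as breaking. The product `C[CH:7]1[CH:4](O)[O:9][C:2]1(C)O` holds a ring made of one oxygen and three carbon atoms, with a hydroxyl group and a methyl group on C2, a hydroxyl group on C4 and a methyl group on C7. At the saddle point the reacting atoms C2, O9, C4 and C7 form a ring of four atoms.

The saddle point and the minima on both sides of it were optimised at B3LYP-D3(BJ)/def2-SVP in the gas phase; every other level is a single point on those structures. How high is the barrier of this step, and by how much does the number differ between the levels applied to it? One convention is needed for that: energies are given in electronic energy at B3LYP-D3(BJ)/def2-SVP in the gas phase, unless something else is named, and a barrier is counted from the separated molecules.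

With the geometry's own level the calculation gives a barrier of 48.5 kcal/mol in electronic energy above the separated molecules at B3LYP-D3(BJ)/def2-SVP in the gas phase. Leaving out the dispersion term yields a barrier of 54.8 kcal/mol in electronic energy above the separated molecules at B3LYP/def2-SVP//B3LYP-D3(BJ)/def2-SVP in the gas phase. The third level, with another functional and another basis set, returns a barrier of 51.6 kcal/mol in electronic energy above the separated molecules at M06-2X/def2-TZVP//B3LYP-D3(BJ)/def2-SVP in the gas phase.

Now the differences against the geometry's own level, in the same order. For the dispersion term, at B3LYP-D3(BJ)/def2-SVP, in electronic energy, the D3(BJ) dispersion term lowers the barrier, counted from the separated molecules, by 6.3 kcal/mol. For the third level, going from B3LYP-D3(BJ)/def2-SVP to M06-2X/def2-TZVP//B3LYP-D3(BJ)/def2-SVP, in electronic energy in the gas phase, raises the barrier, counted from the separated molecules, by 3.1 kcal/mol.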